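`N/[CH:8]=[N:1]\C[CH2:6][NH:3]O`

Which bonds have to be made and broken among N3, C8, C6 and N1 can be read from the reaction as drawn: `N/[CH:8]=[N:1]\C[CH2:6][NH:3]O>>N[C@H:8]([N:1]1C[CH2:6]1)[NH:3]O`. In this step two carbon-nitrogen bonds form, a carbon-nitrogen bond breaks and a carbon-nitrogen double bond becomes a single bond; the steps of its class, steps that start from one molecule, taken from a public data set and computed anew, all share this pattern of bonds between the same elements. In the steps of one class the same bonds change and the same ones share an atom; the members have at most 10 non-hydrogen atoms.

The reactant is an open chain with no ring. C8 carries one hydrogen and an amino group and is double-bonded to N1. N1 carries a methylene carbon that has no label, and that carbon is joined to the methylene carbon C6. C6 is bonded to N3, which bears one hydrogen and a hydroxyl group. Between these atoms, C6-N3 breaks, N3-C8 forms, C6-N1 forms and C8-N1 drops to a single bond. At the saddle point the reacting atoms N3, C8, N1 and C6 form a ring of four atoms. The product holds a new ring of three atoms: N1, C6 and the unlabelled methylene carbon. C8 now bears N1, N3, the amino group and one hydrogen, all by single bonds. N1 bears three single bonds, and C6 bears N1, the unlabelled methylene carbon and two hydrogens. N3 is bonded to C8, its hydroxyl group and one hydrogen.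

In this class one molecule passes through the saddle point; its barriers here are measured from the minimum at the reactant end of the path, at B3LYP-D3(BJ)/def2-SVP, gas phase, on that level's own geometries and harmonic frequencies. The energy that vibrations keep at absolute zero, the zero-point energy, differs between starting point and saddle point: that difference is added to the electronic barrier. The electronic barrier of this step, 74.1 kcal/mol, becomes 72.2 kcal/mol with zero-point energy: the correction amounts to -1.9 kcal/mol. Over 97 counted steps of the class: a median correction of -1.9 kcal/mol, -3.4 kcal/mol to -1.0 kcal/mol for four in five; this step's correction lies inside that range. A margin of 1.5 kcal/mol around the electronic barrier less 1.9 kcal/mol took in at least four in five of these steps: keep it for a further step. On this step the rule predicts 72.2 kcal/mol, the calculation finds 72.2 kcal/mol, 0.0 kcal/mol away, inside the margin.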